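Each carbon of the alkyne in `[CH:1]#[CH:3].Fc1ccccc1[S:8][OH:7]>>Fc1ccccc1[S@:8]([CH:3]=[CH2:1])=[O:7]`, C1 and C3, bears one hydrogen as its sole substituent. The reacting sulfur S8 of the other molecule bears O7 and an aromatic ring, and O7 bears H7. The fluorine on that ring stands ortho to the ring carbon bonded to S8, one atom removed from the sulfur's point of attachment.

The step drawn here, read from left to right, is a syn addition of a sulfenic acid to an alkyne over five centres, giving the vinyl sulfoxide.

Two bonds form in this step, C1-H7 and C3-S8, and one breaks, O7-H7. H7 thereby passes from oxygen to carbon, while the sulfur gains a carbon neighbour. C1-C3 drops to a double bond. What is new in the product is a vinyl group on sulfur: C3 bears S8 and its own hydrogen, and C1 bears the former H7 beside its own hydrogen as a methylene end. S8 now has three substituents, the aromatic ring, C3 and O7; the sulfur-oxygen link is drawn double, and the sulfur is drawn as a stereocentre with one defined configuration.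

Gas phase, electronic energies, barriers from the separated molecules; the geometries come from B3LYP-D3(BJ)/def2-SVP. At B3LYP/def2-SVP this step's barrier is 12.8 kcal/mol, at B3LYP-D3(BJ)/def2-SVP 7.7 kcal/mol: a move by -5.1 kcal/mol. In its class 338 steps are computed alike, median move -6.4 kcal/mol; between -9.1 kcal/mol and -5.1 kcal/mol fall eight of ten moves: this step lies at the upper edge of that span. For a next step computed alike, put the B3LYP-D3(BJ)/def2-SVP barrier at the B3LYP/def2-SVP barrier plus the class's median, allowance 2.7 kcal/mol: eight of ten or more of the steps counted came within the allowance. The bare distance between this step's two barriers is 5.1 kcal/mol; the sum comes to 6.4 kcal/mol with the median, 1.3 kcal/mol away: within the allowance. This step belongs to the 338 steps counted.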